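How does a hydrazine-type nitrogen-hydrogen unit add across a double bond when nitrogen and hydrogen come from neighbouring atoms? That is what these notes work through.

The reactants are `C[NH:9][NH:8]N` and `CC[C:7](C)=[CH2:4]`, and the product is the single molecule `CC[C@H:7](C)[CH2:4][N@H+:9](C)[N-:8]N`. Reading the drawings: N9 carries a methyl group and one hydrogen, and it is bonded to N8. N8 holds H8 and the terminal amino group. In the alkene, C4 is the methylene end, and C7 bears a methyl and an ethyl group. Two bonds form, C4-N9 and C7-H8. One bond breaks, N8-H8. C7-C4 drops to a single bond. In the product N9 has four substituents and a formal positive charge, and N8, without H8, a formal negative one. The reacting atoms N9, N8, H8, C7 and C4 make a ring of five atoms at the transition state.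

Questions to put to the saddle point: how long are the three changing bonds there, and how does the hydrogen sit between N8 and C7?

The energies are electronic energies at B3LYP-D3/TZVP in the gas phase, each side as the set optimised it, each molecule on its own: the energies and the saddle point come from the RGD1 data set, which assigned the saddle point to this reaction with a trained classifier and reports no path followed from it at a DFT level. Ours are the bond orders (Wiberg, IAO basis) and the IAO charges, at B3LYP-D3(BJ)/def2-SVP on the set's geometries.

The optimised saddle point has 2.15 Å for C4-N9 and 1.27 Å for C7-H8 and 1.45 Å for N8-H8 at the transition state. For the hydrogen handover, the bond orders say that at the transition state, N8-H8 and C7-H8 are about equally far along. In shares: N8-H8 has made 65% of its change in bond order at the transition state, and C7-H8 has made 64% of its change in bond order. For the carbon-nitrogen bond, C4-N9 has made 48% of its change in bond order. How even is the whole change? The calculation gives a synchronicity of 0.91 at the transition state, and the saddle point is central.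

Now the energies. How high is the climb? It comes out as a barrier above the separate reactants that comes to 34.2 kcal/mol. How does the charge-separated product compare with the two neutral reactants? The computed answer is a reaction energy of 15.8 kcal/mol. For the way back there is a reverse barrier of 18.3 kcal/mol above the product.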